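`CC[N:2]=[N+:4]=[N-:7].COC(=O)CC[C:1]#[CH:5]>>CC[n:2]1[n:4][n:7][c:1](CCC(=O)OC)[cH:5]1`

`CC[N:2]=[N+:4]=[N-:7].c1coc(C[C:1]#[CH:5])n1>>CC[n:2]1[n:4][n:7][c:1](Cc2ncco2)[cH:5]1`

As drawn, from left to right, either reaction is a 1,3-dipolar cycloaddition of an azide to an alkyne.

In the (methoxycarbonyl)methyl member and the oxazol-2-yl member alike, the azide is ethyl azide, a chain of three nitrogens that runs from N2, which carries the ethyl group, through the central N4 to the terminal N7. The partner in each member is a terminal alkyne: C5 carries a hydrogen and C1 carries a methylene group. Two bonds form in each reaction, N2-C5 and N7-C1, and no bond breaks as drawn. N2-N4, N4-N7 and C5-C1 remain as bonds of the new ring. The one group that is changed stands on the methylene carbon next to C1, and C1 is an atom that forms a new bond. In the (methoxycarbonyl)methyl member, that methylene carbon carries a second methylene group, which ends in a methyl ester. In the oxazol-2-yl member, it carries an oxazole ring, attached through the ring carbon that lies between the ring oxygen and the ring nitrogen. Each product is a triazole, a five-membered ring of N2, N4, N7, C1 and C5, with the ethyl group on N2, a hydrogen on C5 and the methylene group on C1.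

Both members' barriers are counted from the separated molecules; no structure is optimised anew for the other kind of energy: geometries and harmonic frequencies are those of B3LYP-D3(BJ)/def2-SVP; which barrier is the lower is said only for gaps over 1.0 kcal/mol; the barriers are given at B3LYP-D3(BJ)/def2-SVP, in the gas phase, all of them; a free energy here means 298.15 K and an ideal gas at 1 atm for every molecule; at the saddle point the two molecules move as one: of two molecules' translation and rotation only one molecule's is left, and the free energy counts that loss where the electronic energy does not. The barriers in electronic energy are 12.8 kcal/mol for the (methoxycarbonyl)methyl member and 13.4 kcal/mol for the oxazol-2-yl member, a gap of 0.6 kcal/mol: too close to call. In free energy the calculation gives 27.5 kcal/mol for the (methoxycarbonyl)methyl member and 25.6 kcal/mol for the oxazol-2-yl member: the oxazol-2-yl member has the lower barrier, by 1.9 kcal/mol. Going from electronic energy to free energy, the barrier of the (methoxycarbonyl)methyl member moves by +14.7 kcal/mol, that of the oxazol-2-yl member by +12.2 kcal/mol; the gap, the oxazol-2-yl member's barrier less the (methoxycarbonyl)methyl member's, goes from +0.6 kcal/mol to -1.9 kcal/mol: a move of 2.5 kcal/mol. With 420 pairs of 327 reactions of this class counted, by size, the median move is 12.5 kcal/mol for a barrier and 0.5 kcal/mol for a gap, and eight gaps of ten move by 1.0 kcal/mol or less; of the 226 pairs whose gap is called in electronic energy, the order in free energy is the same in 165, the reverse in 3 and too close to call in 58; this pair is one of those counted. Should a further pair of this class come up, take the gap in electronic energy as the estimate of the gap in free energy, usually to within 1.0 kcal/mol; a single barrier is another matter: its median move, 12.5 kcal/mol, is at least twice the gap's, 0.5 kcal/mol; the 1.0 kcal/mol comes from the spread of the gaps' moves and says nothing of the error of the harmonic treatment. This pair's gap moves by 2.5 kcal/mol, beyond the allowance of 1.0 kcal/mol; too close to call in electronic energy, the pair's order is called in free energy: the oxazol-2-yl member has the lower barrier.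

How often such an estimate holds was counted on some computed cases of the class; for further cases it may hold less often.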